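Exam question: trace the step `C1CC1[C:9]#[N+:1][O-:7].COC(=O)[C:5]#[C:2]C(F)(F)F>>COC(=O)[c:5]1[c:9](C2CC2)[n:1][o:7][c:2]1C(F)(F)F` along its path, and state where its transition state lies and how high its barrier is.

On the left, C9 carries a cyclopropyl ring and is joined by a triple bond to N1, and N1 is in turn bonded to O7. N1 bears the formal positive charge and O7 the formal negative one. In the other partner, C5 and C2 are the two carbons of a triple bond: C5 carries the ester group and C2 the trifluoromethyl group. Every heavy atom on the left turns up on the right.

The product holds a ring of five atoms. Read round it, the atoms run C5, C9, N1, O7, C2. The ester group stays on C5, the trifluoromethyl group on C2 and the cyclopropyl ring on C9, so the drawing fixes which end of each partner meets which: C9 is joined to C5, and O7 to C2. C5, with its ester group, thus stands in the ring between the carbon with the cyclopropyl ring and the carbon with the trifluoromethyl group, while O7 stands between N1 and C2. Two bonds form, C9-C5 and O7-C2. C9-N1 and C5-C2, both drawn triple on the left, stand as ring bonds on the right.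

As drawn, from left to right, this step is a 1,3-dipolar cycloaddition of a nitrile oxide to an alkyne.

For all the numbers that come, unless the sentence names something else, read every energy as electronic energy at B3LYP-D3(BJ)/def2-SVP in the gas phase and every barrier as measured from the complex of the two partners. Likewise, by bond order is meant the Wiberg bond order in the IAO basis.

Take the pairs C9 with C5 and O7 with C2, which are to be joined; in the calculation, at 2% of the stretch of the path in which the bonds change, the electronic energy at B3LYP-D3(BJ)/def2-SVP in the gas phase is 7.1 kcal/mol above the complex of the two partners, with C9-C5 at 2.61 Å (bond order 0.06), O7-C2 at 2.40 Å (0.09).

Where does the transition state lie? The transition state comes at 28% of the stretch of the path in which the bonds change.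

How high is it? The calculation gives a 10.8 kcal/mol barrier in electronic energy above the complex of the two partners at B3LYP-D3(BJ)/def2-SVP in the gas phase. Beside it stands an 11.7 kcal/mol barrier in electronic energy above the complex of the two partners at ωB97M-V/def2-TZVP//B3LYP-D3(BJ)/def2-SVP in the gas phase.

How far have the bond changes come at the transition state? Judged by how far the bond changes have come at the transition state, 18% on average (under 40% early, over 60% late), the transition state is early; the per cent of the stretch says where it lies on the way, which is another measure. Along the path the bonds change in one stage.

Then return to C9-C5 and O7-C2, where at 97% of the stretch of the path in which the bonds change, the electronic energy at B3LYP-D3(BJ)/def2-SVP in the gas phase is 54.7 kcal/mol below the complex of the two partners, with C9-C5 at 1.50 Å (bond order 1.14), O7-C2 at 1.42 Å (1.08).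

From the point at 97% of that stretch the energy has 26.0 kcal/mol yet to fall to the minimum at the product end of the path. The step as a whole comes with a reaction energy that comes to -80.7 kcal/mol in electronic energy between the minima at the two ends of the path at B3LYP-D3(BJ)/def2-SVP in the gas phase.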